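What can be read off the drawing before any number is asked for? The reactant `c1[nH][n:9][cH:2]c1[C:7]#[CH:5]` is a five-membered ring with two neighbouring nitrogen atoms, one of them carrying a hydrogen, the other being N9. C2 is a ring carbon bonded to N9 and bearing one hydrogen of its own. The ring carbon next to C2 carries an ethynyl group, C7 joined to C5, and C5 holds H5 at the open end. In the product `C1=C([C:7]#[C+:5])[CH2:2][N-:9]N1` the former H5 sits on C2, which now has two hydrogens; C5 is drawn with a positive charge and N9 with a negative one. Two bonds to hydrogen are at stake: C5-H5 breaks and C2-H5 forms. The reacting atoms make a ring of five atoms at the transition state.

What would one expect from this alone? The forecaster reasoned that the hydrogen travels with its electron pair, and that the product carries separated charges with nothing around it to screen them. It thought the terminal carbon would hold a positive charge poorly, and that the ring would give up its cyclic stabilisation on accepting the hydrogen. The forecaster concluded that the product should be a minimum of very high energy, so that the barrier should be very large. It expected the transition state to look like that product and therefore to be late. The forecaster pictured a single bridged arrangement with the hydrogen shared between the two carbons, so the two bonds should change together and the path should run in one stage.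

What has to be fixed before any of this can be tested? For the energies, the level is B3LYP-D3(BJ)/def2-SVP in the gas phase and the energies are given in electronic energy, unless something else is named; a barrier is counted from the minimum at the reactant end of the path. For the bonds, by bond order is meant the Wiberg bond order in the IAO basis.

Where does H5 stand at the reactant end of the stretch, and what has been paid there? The calculation gives the answer: 4% into the stretch of the path in which the bonds change, the electronic energy at B3LYP-D3(BJ)/def2-SVP in the gas phase stands at 92.0 kcal/mol above the minimum at the reactant end of the path; C2-H5 is 1.92 Å long (bond order 0.05), C5-H5 is 1.12 Å long (0.89).

How high is the top? The calculation gives a barrier of 119.1 kcal/mol in electronic energy above the minimum at the reactant end of the path at B3LYP-D3(BJ)/def2-SVP in the gas phase. A second level on the same geometry gives a barrier of 120.6 kcal/mol in electronic energy above the minimum at the reactant end of the path at ωB97M-V/def2-TZVP//B3LYP-D3(BJ)/def2-SVP in the gas phase. On the height, the blind forecast of 80.0 kcal/mol for the barrier in electronic energy above the minimum at the reactant end of the path at B3LYP-D3(BJ)/def2-SVP in the gas phase came out 39.1 kcal/mol too low.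

Where on the stretch is that top? According to the calculation, the transition state comes at 43% of the stretch of the path in which the bonds change. On its position, the blind forecast that the transition state would be late does not hold: judged by how far the bond changes have come, the transition state is central.

Which of the two bonds to H5 moves when? For the one, C5-H5 reaches half of its change at 38% of the stretch of the path in which the bonds change; for the other, C2-H5 reaches half of its change at 41% of that stretch. On the sequence, the blind forecast that the two bonds would change together along the path is left without a verdict here.

Does the path show any pause between the two ends? On its shape, the forecast that the path would run in one stage holds: the path runs in one stage.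

What remains to be looked at is the product end: where H5 has come to rest between C5 and C2, and what energy the molecule keeps there. In the calculation, 97% into the stretch of the path in which the bonds change, the electronic energy at B3LYP-D3(BJ)/def2-SVP in the gas phase stands at 105.6 kcal/mol above the minimum at the reactant end of the path; C2-H5 is 1.14 Å long (bond order 0.84), C5-H5 is 2.16 Å long (0.06).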